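`C/[C:5](c1ccccc1Cl)=[S+:6]\[O-:3].N#C[C:1]#[C:4]C#N>>C[C@:5]1(c2ccccc2Cl)[S:6][O:3][C:4](C#N)=[C:1]1C#N`

`C/[C:5](c1c(F)c(F)c(F)c(F)c1F)=[S+:6]\[O-:3].N#C[C:1]#[C:4]C#N>>C[C@@:5]1(c2c(F)c(F)c(F)c(F)c2F)[S:6][O:3][C:4](C#N)=[C:1]1C#N`

Read from left to right, both reactions drawn here are of one class: each is a 1,3-dipolar cycloaddition of a sulfine (a thiocarbonyl oxide) to an alkyne.

Both reactions share one alkyne, in which C1 and C4 are joined by a triple bond and each carries a cyano group. Both also share the core of the sulfine: C5 is double-bonded to S6, S6 carries O3, sulfur bears a formal positive charge, oxygen a formal negative charge, and a methyl group stands on C5. In the 2-chlorophenyl member and the pentafluorophenyl member alike, two new bonds form, C5-C1 and O3-C4. The C5-S6 bond drops to a single bond, and C1-C4 passes from a triple to a double bond. The drawing marks no bond as broken.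

The one group that is changed is the aryl ring on C5. The 2-chlorophenyl member has a benzene ring with one chlorine on the position next to the ring carbon attached to C5. The pentafluorophenyl member has fluorine on all five free ring positions. In each member this ring is bonded directly to C5, a reacting atom at which a new bond forms.

Each product contains a five-membered ring that runs through C5, S6, O3, C4 and C1, with sulfur and oxygen as neutral neighbours. C1 and C4 are joined by a double bond, and each keeps its cyano group. C5 is now a saturated carbon bearing the methyl group, the aryl ring, S6 and C1.

Two barriers that lie 1.0 kcal/mol or less apart count as too close to call; the geometries come from B3LYP-D3(BJ)/def2-SVP for both levels; the kind of energy and the medium stay the same throughout: electronic energy, in the gas phase; a barrier means, for both members, the height above the separated molecules.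

The 2-chlorophenyl member comes to a barrier of 7.0 kcal/mol at B3LYP-D3(BJ)/def2-SVP, the pentafluorophenyl member to one of 8.8 kcal/mol: the two lie 1.8 kcal/mol apart, and the 2-chlorophenyl member has the lower barrier.

At B3LYP-D3(BJ)/def2-TZVP, the 2-chlorophenyl member has a barrier of 14.8 kcal/mol and the pentafluorophenyl member one of 17.3 kcal/mol: the two lie 2.5 kcal/mol apart, and the 2-chlorophenyl member has the lower barrier.

Set against B3LYP-D3(BJ)/def2-SVP, B3LYP-D3(BJ)/def2-TZVP moves the 2-chlorophenyl member's barrier by +7.8 kcal/mol and the pentafluorophenyl member's by +8.5 kcal/mol; taken as the pentafluorophenyl member's barrier less the 2-chlorophenyl member's, the gap is +1.8 kcal/mol at B3LYP-D3(BJ)/def2-SVP and +2.5 kcal/mol at B3LYP-D3(BJ)/def2-TZVP, a move of 0.7 kcal/mol.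

Among 562 counted pairs that 457 reactions of the class form, a barrier's move has a median size of 8.1 kcal/mol, a gap's move one of 0.6 kcal/mol, and eight of ten gaps move by no more than 1.0 kcal/mol; 276 of the pairs have a gap that is called at B3LYP-D3(BJ)/def2-SVP: at B3LYP-D3(BJ)/def2-TZVP the order is kept in 217 of these, turned round in none and too close to call in 59; this pair is one of those counted.

With a further pair of the class in view, the gap at B3LYP-D3(BJ)/def2-TZVP is estimated as the gap at B3LYP-D3(BJ)/def2-SVP, plus or minus 1.0 kcal/mol in eight cases of ten; the barriers themselves move at least twice as far: 8.1 kcal/mol in the median against 0.6 kcal/mol; how true either level is lies outside these numbers.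

For this pair the gap's move is 0.7 kcal/mol: within the 1.0 kcal/mol of eight in ten; and the order stands: the lower barrier is the 2-chlorophenyl member's at B3LYP-D3(BJ)/def2-SVP and at B3LYP-D3(BJ)/def2-TZVP.

How often such an estimate holds was counted on some computed cases of the class; for further cases it may hold less often.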